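Which groups sit on or next to the reacting atoms in `C=CC[N+:1](=[CH2:3])[O-:9].COC[CH:4]=[CH2:8]>>C=CC[N:1]1[CH2:3][CH2:8][C@H:4](COC)[O:9]1`? The step drawn here, read from left to right, is a 1,3-dipolar cycloaddition of a nitrone to an alkene.

What stands at the reacting atoms of `C=CC[N+:1](=[CH2:3])[O-:9]`? N1 carries a formal positive charge and three substituents: an allyl group, the methylene carbon C3, joined to it by a double bond, and O9, which carries a formal negative charge. C3 bears two hydrogens and nothing else. The double bond of the allyl group lies one carbon away from N1, and it is on no list of changing bonds in this step.

What stands at the reacting atoms of `[CH2:8]=[CH:4]COC`? This partner is an allyl methyl ether, and its double bond joins C4 and C8. C8 is a methylene end with two hydrogens. C4 bears one hydrogen and a methoxymethyl group, whose ether oxygen lies one carbon away from C4.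

Which bonds change? Two bonds form: C3-C8 joins the methylene carbon of the nitrone to the methylene end of the alkene, and O9-C4 joins the oxygen to the carbon that bears the methoxymethyl group. C3-N1 drops to a single bond, and C8-C4 drops to a single bond.

What is new in `C=CC[N:1]1[CH2:3][CH2:8][C@H:4](COC)[O:9]1`? The two new bonds close a ring of five atoms that holds N1 and O9 as neighbours. The formal charges are gone, N1 keeps its allyl group, and C4 is drawn as a stereocentre.

What shape does the saddle point have? In the endo transition state the reacting atoms form a ring of five atoms.

On geometries from B3LYP-D3(BJ)/def2-SVP throughout: electronic energies in the gas phase, with barriers from the separated molecules. -7.5 kcal/mol: by so much this step's barrier moves from B3LYP/def2-SVP, 14.6 kcal/mol, to B3LYP-D3(BJ)/def2-SVP, 7.1 kcal/mol. Eight of ten of the 299 steps of its class computed alike show a move between -10.1 kcal/mol and -7.3 kcal/mol, with a median of -8.6 kcal/mol: this step lies inside that span. For a next step of this class computed alike: add the class's median to the barrier at B3LYP/def2-SVP and allow for 1.5 kcal/mol: so near the sum came to the barrier at B3LYP-D3(BJ)/def2-SVP in eight of ten or more of these steps. Tried on this step: 6.0 kcal/mol expected, 7.1 kcal/mol found at B3LYP-D3(BJ)/def2-SVP: off by 1.1 kcal/mol, inside the allowance.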